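The forecaster thought of charge on seeing `C1CSC(N)=N[C@]1(C)c1c(F)cc(F)c(C[N:1]([C@H](C)COC)CCC[CH2:3][Br:7])c1>>C([C@H]([N+:1]1(Cc2cc([C@@]3(CCSC(=N3)N)C)c(F)cc2F)CCC[CH2:3]1)C)OC.[Br-:7]`. As drawn, the step is a displacement of bromide by an amine of the same chain, which closes a ring. The forecaster reasoned that two neutral centres would become a cation and an anion, so charge would separate.

I check the drawing. N1 carries three carbon groups, and C3 carries Br7. The product has a ring of five atoms. N1 bears a positive charge there, and the other product is bromide.

Back to the forecast. It reasoned that in the gas phase only the ion pair's own attraction and the molecule's polarisability should stabilise that charge. That should push the barrier up. Other features should pull it down. The forecaster reasoned that the tether would pay little organisational cost. It thought a tertiary amine should be a better nucleophile than ammonia. It expected the large substituents to disperse positive charge. It reasoned that bromide would be a good leaving group, with a relatively weak bond to carbon. The forecaster assumed the short tether would prevent a perfectly linear approach, so the angle at C3 should bend. The forecaster judged that a single figure for the barrier could be named from this balance.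

Then the lengths. The forecaster reasoned that the gas-phase products would lie high until the ion pair collapsed, so the transition state should be late. It expected C3-Br7 to be stretched well beyond its normal length. It expected N1-C3 to be fairly advanced but clearly longer than a finished ammonium bond.

Now I open the calculation. Both geometries and energies were obtained with the neural network potential OrbMol v2. Barriers start from the reactant-side minimum, as gas-phase electronic energy.

How high is the step? It comes out with a 24.8 kcal/mol barrier. The blind guess of 23.0 kcal/mol for the barrier lies 1.8 kcal/mol under the calculated value. Next comes a reaction energy that comes to -2.1 kcal/mol from the first minimum to the last, the products staying together as an ion pair. The barrier comes from a single starting conformer.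

Now the geometry, one bond at a time. Wiberg bond orders stem from GFN2-xTB. I take the new bond. The computed structures have N1-C3 at 1.52 Å at the path's end and N1-C3 measuring 2.10 Å at the transition state. The guess of 2.03 Å for N1-C3 is 0.07 Å shorter than the calculated value. I write down N1-C3 with a bond order of 0.30.

Then the bond that breaks. I note C3-Br7 with a bond order of 0.57. Its lengths complete the picture, with C3-Br7 of length 1.96 Å in the path's first minimum and C3-Br7 measuring 2.46 Å at the saddle point. The guess of 2.60 Å for C3-Br7 is 0.14 Å longer than the calculated value. By both the lengths and the bond orders, the transition state lies earlier than the forecaster expected. The potential stands in for ωB97M-V in def2-TZVPD.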